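Which bonds have to change in `CC[C@:5]1(C(F)(F)F)[CH2:6][C:3](=O)[O:8]1>>CC[C:5](C(F)(F)F)=[CH2:6].O=[C:3]=[O:8]`, and what stands on each side of the arrow?

Two bonds have to break, C6-C3 and C5-O8. The step drawn here, read from left to right, is a loss of carbon dioxide from a beta-lactone ([2+2] cycloreversion to an alkene). The left side is one molecule, `CC[C@:5]1(C(F)(F)F)[CH2:6][C:3](=O)[O:8]1`, with a single four-membered ring of three carbons and one oxygen. In that ring, C5 is bonded to O8 and to C6, and C3 stands between C6 and O8. C3 also carries a carbonyl oxygen outside the ring. C5 carries an ethyl group and a trifluoromethyl group, and it is the one stereocentre drawn in the reactant. C6 is a methylene carbon with two hydrogens. The right side has two separate molecules: the alkene `[CH2:6]=[C:5](CC)C(F)(F)F` and carbon dioxide, `O=[C:3]=[O:8]`. No pair of atoms that stood apart on the left is bonded on the right. The alkene holds C5 and C6, and C6-C5 rises to a double bond. The stereocentre at C5 is gone in the alkene. Carbon dioxide holds C3, O8 and the carbonyl oxygen, and O8-C3 rises to a double bond.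

The energies are electronic, in the gas phase; each reaction energy is taken between the separate, relaxed molecules of the two sides; one set of geometries, optimised at B3LYP-D3(BJ)/def2-SVP, serves both levels. For this step the calculation gives a reaction energy of -12.9 kcal/mol at B3LYP/def2-SVP and of -8.7 kcal/mol at B3LYP-D3(BJ)/def2-SVP, a shift of +4.2 kcal/mol. Within the class, over 172 counted steps, the median shift is +4.2 kcal/mol, with eight of ten between +3.4 kcal/mol and +4.8 kcal/mol; among those counted, this step lies inside that span. For a further step in this class, add 4.2 kcal/mol to the value at B3LYP/def2-SVP, and the result estimates its reaction energy at B3LYP-D3(BJ)/def2-SVP, give or take 0.8 kcal/mol, that span's farthest reach from its median; that margin is on the change of level alone. On this step -12.9 kcal/mol plus 4.2 kcal/mol gives -8.7 kcal/mol, which is the value computed at B3LYP-D3(BJ)/def2-SVP to the tenth.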